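`C[Se][C@H]1C[C@H:7]2[C:1](=O)[O:4][C@@H:5]1[CH:9]=[CH:2]2`

In the bicyclic reactant, C1, which carries the carbonyl oxygen, and the ring oxygen O4 form a bridge between C7 and C5. A double bond joins C9 and C2, and these two atoms form the second bridge between C5 and C7. The methylselanyl group sits on the ring carbon next to C5, and a methylene group links that carbon to C7. The reaction as drawn is `C[Se][C@H]1C[C@H:7]2[C:1](=O)[O:4][C@@H:5]1[CH:9]=[CH:2]2>>O=[C:1]=[O:4].C[Se][C@H]1C[CH:7]=[CH:2][CH:9]=[CH:5]1`. C7-C1 breaks and C5-O4 breaks, while O4-C1 rises to a double bond, and C1 and O4 leave as `O=C=O`. In the remaining ring, `C[Se][C@@H]1[CH:5]=[CH:9][CH:2]=[CH:7]C1`, C7-C2 rises to a double bond, C9-C5 rises to a double bond, and C2-C9 drops to a single bond.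

The step drawn here, read from left to right, is a retro-Diels-Alder loss of carbon dioxide from the bicyclic adduct of a 2-pyrone and an alkene.

The forecaster thought the step should need thermal activation and should be easier than the same fragmentation of a hydrocarbon. The forecaster expected the opening of the bicyclic framework and the stability of carbon dioxide to lower the transition state. The forecaster reasoned that two sigma bonds would become a new pi bond and the second carbon-oxygen pi bond of carbon dioxide. It expected diene conjugation and the opening of the framework to leave the step downhill in electronic energy.

Barriers are counted from the reactant at its lowest located minimum; unless something else is named they are given in electronic energy, in the gas phase, at ωB97M-V/def2-TZVP//B3LYP-D3(BJ)/def2-SVP. The calculation arrives at a barrier of 40.4 kcal/mol in electronic energy above the reactant at its lowest located minimum at ωB97M-V/def2-TZVP//B3LYP-D3(BJ)/def2-SVP in the gas phase. The blind forecast of 33.0 kcal/mol for the barrier in electronic energy above the reactant at its lowest located minimum at ωB97M-V/def2-TZVP//B3LYP-D3(BJ)/def2-SVP in the gas phase was 7.4 kcal/mol too low.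

The same saddle point can be quoted in other kinds of energy. Zero-point vibration enters next, and the value becomes a barrier of 37.4 kcal/mol in electronic energy with zero-point energy above the reactant at its lowest located minimum at ωB97M-V/def2-TZVP//B3LYP-D3(BJ)/def2-SVP in the gas phase. Enthalpy gives a barrier of 37.9 kcal/mol in enthalpy above the reactant at its lowest located minimum at ωB97M-V/def2-TZVP//B3LYP-D3(BJ)/def2-SVP in the gas phase. The harmonic free energy comes to a barrier of 36.7 kcal/mol in free energy (harmonic, 1 atm) above the reactant at its lowest located minimum at ωB97M-V/def2-TZVP//B3LYP-D3(BJ)/def2-SVP in the gas phase. The treatment of low modes after Grimme places each vibration's entropy between that of a harmonic oscillator and that of a free rotor, the softer vibration lying closer to the rotor, while zero-point energy and enthalpy stay harmonic. This treatment yields a barrier of 36.9 kcal/mol in free energy (low modes after Grimme, 1 atm) above the reactant at its lowest located minimum at ωB97M-V/def2-TZVP//B3LYP-D3(BJ)/def2-SVP in the gas phase. Its molar counterpart is a barrier of 36.9 kcal/mol in free energy (low modes after Grimme, 1 M) above the reactant at its lowest located minimum at ωB97M-V/def2-TZVP//B3LYP-D3(BJ)/def2-SVP in the gas phase.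

Other levels can then be applied to the same structures. Keeping the structures of the saddle point and of the minima on both sides as B3LYP-D3(BJ)/def2-SVP gave them, the barrier in electronic energy above the reactant at its lowest located minimum in the gas phase is 33.2 kcal/mol at B3LYP-D3(BJ)/def2-SVP, 33.0 kcal/mol at B3LYP-D3(BJ)/6-31G(d), 41.5 kcal/mol at M06-2X/def2-TZVP, 38.8 kcal/mol at ωB97X-D/def2-TZVP and 40.4 kcal/mol at ωB97M-V/def2-TZVP. One of them can be compared with the level of the geometry. Set against B3LYP-D3(BJ)/def2-SVP, M06-2X/def2-TZVP//B3LYP-D3(BJ)/def2-SVP raises the barrier, counted from the reactant at its lowest located minimum, by 8.3 kcal/mol, both in electronic energy in the gas phase.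

Continuum solvent models come last. Going from the gas phase to the SMD (solvation model based on density) continuum model of toluene at B3LYP-D3(BJ)/def2-SVP, in electronic energy, lowers the barrier, counted from the reactant at its lowest located minimum, by 1.4 kcal/mol, while going from the gas phase to the SMD (solvation model based on density) continuum model of acetonitrile at B3LYP-D3(BJ)/def2-SVP, in electronic energy, lowers the barrier, counted from the reactant at its lowest located minimum, by 3.0 kcal/mol.

The step leads on to its products. The path has a -8.7 kcal/mol reaction energy in electronic energy between the minima at the two ends of the path at ωB97M-V/def2-TZVP//B3LYP-D3(BJ)/def2-SVP in the gas phase. The blind forecast of -15.0 kcal/mol for the reaction energy in electronic energy between the separate, relaxed molecules of the two sides at ωB97M-V/def2-TZVP//B3LYP-D3(BJ)/def2-SVP in the gas phase was 11.1 kcal/mol too low.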